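`COC(=O)[c:9]1c(=O)o[cH:1][cH:4][cH:3]1.c1coc([CH:5]=[CH2:6])c1`

The bonds that have to be made are C9-C6 and C1-C5, and the reaction as drawn is `COC(=O)[c:9]1c(=O)o[cH:1][cH:4][cH:3]1.c1coc([CH:5]=[CH2:6])c1>>COC(=O)[C@@:9]12C(=O)O[C@@H:1]([CH:4]=[CH:3]1)[C@H:5](c1ccco1)[CH2:6]2`. The step drawn here, read from left to right, is a Diels-Alder reaction of a 2-pyrone with an alkene. The pyrone `COC(=O)[c:9]1[cH:3][cH:4][cH:1]oc1=O` has a six-membered ring that runs C9, C3, C4, C1, a ring oxygen and a lactone carbonyl carbon, back to C9. Written with localised bonds, its diene has one double bond between C9 and C3 and another between C4 and C1. C9 bears the methyl ester group and is bonded to the lactone carbonyl carbon, while C1 bears a hydrogen and is bonded to the ring oxygen. The alkene `[CH2:6]=[CH:5]c1ccco1` has a double bond between C5 and C6: C5 bears a hydrogen and a furan ring, joined through the furan carbon next to its oxygen, and C6 is a methylene end. The new bond C9-C6 joins that methylene end to the ester-bearing carbon, and the new bond C1-C5 joins the furan-bearing carbon to the carbon on the ring oxygen. C9-C3, C4-C1 and C6-C5 each drop to a single bond, and C3-C4 rises to a double bond. New in the product `COC(=O)[C@:9]12[CH:3]=[CH:4][C@H:1](OC1=O)[C@H:5](c1ccco1)[CH2:6]2` is a six-membered carbocycle of C9, C3, C4, C1, C5 and C6, with the lactone carbonyl carbon and oxygen bridging C9 and C1. C9 now bears four carbon substituents, and C1 bears a hydrogen, the ring oxygen, C4 and C5. In this class two molecules meet at the saddle point; level, geometries and harmonic frequencies: B3LYP-D3(BJ)/def2-SVP, gas phase; both barriers count from the separated molecules. A barrier with zero-point energy is the electronic barrier plus the change in the energy that vibrations retain at absolute zero. In electronic energy the barrier is 15.7 kcal/mol, with zero-point energy 16.9 kcal/mol: this step's correction comes to +1.2 kcal/mol. In the 180 steps counted for this class the median correction is +1.5 kcal/mol, four in five from +1.3 kcal/mol to +1.7 kcal/mol; this step's correction lies under that range. A margin of 0.2 kcal/mol around the electronic barrier plus 1.5 kcal/mol took in at least four in five of these steps: keep it for a further step. For this step the sum is 17.2 kcal/mol, the computed barrier 16.9 kcal/mol: a gap of 0.3 kcal/mol, outside the margin.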